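Look at the drawing: `C/[N+:2]([O-:6])=[CH:8]/c1cccs1.C[C:4]#[C:5]C>>C[N:2]1[O:6][C:5](C)=[C:4](C)[C@H:8]1c1cccs1`. On the left, N2 carries a methyl group and the formal positive charge, O6 carries the formal negative charge, and C8 carries one hydrogen and a thiophene ring, joined through the ring carbon next to sulfur. In the alkyne, C4 and C5 each carry one methyl group, with the triple bond between them. As drawn, from left to right, this step is a 1,3-dipolar cycloaddition of a nitrone to an alkyne.

Two bonds form, C8-C4 and O6-C5, and they close a five-membered ring of N2, O6, C5, C4 and C8. N2, O6 and C8 come from the nitrone, and C4 and C5 come from the alkyne. C4-C5 is drawn triple on the left and double on the right, and C8-N2 is drawn double on the left and single on the right. In the product as drawn, N2 and O6 stay bonded to each other and carry no formal charge. N2 keeps its methyl group. C8 ends up with four different neighbours: N2, C4, a hydrogen and the thiophene ring. The methyl groups sit on neighbouring ring atoms, with C5 bonded to O6 and C4 bonded to C8.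

Unless something else is named, barriers are counted from the complex of the two partners and given in electronic energy, in the gas phase, at B3LYP-D3(BJ)/def2-SVP. By bond order is meant the Wiberg bond order in the IAO basis.

Now follow C8 and C4, and O6 and C5, along the path: at 4% of the stretch of the path in which the bonds change, the electronic energy at B3LYP-D3(BJ)/def2-SVP in the gas phase is 11.4 kcal/mol above the complex of the two partners, with C8-C4 at 2.62 Å (bond order 0.06), O6-C5 at 2.44 Å (0.07).

Where does the transition state lie? The transition state is reached at 41% of the stretch of the path in which the bonds change.

How high is the barrier? The calculation gives a barrier of 22.2 kcal/mol at B3LYP-D3(BJ)/def2-SVP in the gas phase, in electronic energy, above the complex of the two partners. Beside it stands a barrier of 24.0 kcal/mol at ωB97M-V/def2-TZVP//B3LYP-D3(BJ)/def2-SVP in the gas phase, in electronic energy, above the complex of the two partners.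

How far have the bond changes come at the transition state? Judged by how far the bond changes have come at the transition state, 34% on average (under 40% early, over 60% late), the transition state is early; the per cent of the stretch says where it lies on the way, which is another measure.

Now C8-C4 and O6-C5 once more: at 41% of the stretch of the path in which the bonds change, the electronic energy at B3LYP-D3(BJ)/def2-SVP in the gas phase is 22.2 kcal/mol above the complex of the two partners, with C8-C4 at 2.18 Å (bond order 0.35), O6-C5 at 2.07 Å (0.34).

The path goes on beyond the point at 41% of that stretch: the energy there is still 54.7 kcal/mol above the minimum at the product end of the path. For the whole step the calculation finds a -32.5 kcal/mol reaction energy at B3LYP-D3(BJ)/def2-SVP in the gas phase, in electronic energy, between the minima at the two ends of the path.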